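Notes to self on one fork. Both paths start from the same two molecules, the alkyne `[CH:5]#[C:1]CC(F)F` and the sulfenic acid `C[S:9][OH:6]`, and both end in a sulfoxide with a carbon-carbon double bond where the triple bond stood. The shared plan: S9 binds one carbon of the triple bond, H6 leaves O6 for the other carbon, and O6 stays on S9 as the sulfoxide oxygen. Two bonds form and one breaks, all in the same step. C1-C5 is drawn triple in the alkyne and double in each product, and O6-S9 goes from single to double. C1 is the substituted alkyne carbon, the one carrying the chain that ends in the difluoromethyl group; C5 is the terminal carbon with its own hydrogen.

The fork is a matter of which carbon takes which partner. Drawn with sulfur on C1, the step is `FC(F)C[C:1]#[CH:5].C[S:9][OH:6]>>C[S@@:9]([C:1](CC(F)F)=[CH2:5])=[O:6]`. Here C1-S9 and C5-H6 form and O6-H6 breaks. Drawn with sulfur on C5, the step is `FC(F)C[C:1]#[CH:5].C[S:9][OH:6]>>C[S@@:9](/[CH:5]=[CH:1]/CC(F)F)=[O:6]`. Here C5-S9 and C1-H6 form and O6-H6 breaks. One product, `C=C(CC(F)F)[S@](C)=O`, has a methylene end and holds sulfur on the carbon that carries the chain; the other, `C[S@](=O)/C=C/CC(F)F`, has sulfur on the former terminal carbon, with one hydrogen on each alkene carbon.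

Open questions. How far have the changing bonds come at each transition state? How high is each barrier from the shared starting point? And what differs between the two transition states?

A note on terms: by bond order is meant the Wiberg bond order in the IAO basis, by charge the IAO charge, at B3LYP-D3(BJ)/def2-SVP.

Take sulfur on C1. The optimised structure has 1.47 Å for C5-H6 and 2.36 Å for C1-S9 and 1.15 Å for O6-H6 at the transition state of the sulfur at more substituted carbon path. Now sulfur on C5. Its saddle point has 1.50 Å for C1-H6 and 2.32 Å for C5-S9 and 1.13 Å for O6-H6 at the transition state of the sulfur at less substituted carbon path.

On to the energies. The level is ωB97M-V/def2-TZVP//B3LYP-D3(BJ)/def2-SVP in the gas phase, the energies are given in electronic energy and a barrier is counted from the separated molecules, unless something else is named. Both barriers come in one comparison: from the sulfur at less substituted carbon path to the sulfur at more substituted carbon path the barrier in electronic energy above the separated molecules at ωB97M-V/def2-TZVP//B3LYP-D3(BJ)/def2-SVP in the gas phase goes down by 1.7 kcal/mol, from 14.6 kcal/mol to 12.9 kcal/mol. The verdict: the sulfur at more substituted carbon path is favoured over the sulfur at less substituted carbon path, of the paths computed. For the two products, the reaction energy in electronic energy between the separate, relaxed molecules of the two sides at ωB97M-V/def2-TZVP//B3LYP-D3(BJ)/def2-SVP in the gas phase on the sulfur at less substituted carbon path, -30.9 kcal/mol, and that on the sulfur at more substituted carbon path, -31.0 kcal/mol, are about the same.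

What sets the two saddle points apart? Start with the common ground: the two paths are about the same in the O6-H6 distance, the charge on O6 and the charge on H6, all at the transition state. Where do they lie along their paths? The transition state is early in both paths. How does the hand-over of H6 stand with sulfur on C1, with O6-H6 on one side and C5-H6 on the other? At the transition state of the sulfur at more substituted carbon path, O6-H6 and C5-H6 are about equally far along. The question again with sulfur on C5, where H6 passes from O6 to C1: O6-H6 and C1-H6 are about equally far along at the transition state of the sulfur at less substituted carbon path.

Next, the charges on the two alkyne carbons, path by path. With sulfur on C1, the saddle point carries -0.35 e on C5 at the transition state of the sulfur at more substituted carbon path and -0.04 e on C1. With sulfur on C5, it carries -0.18 e on C1 at the transition state of the sulfur at less substituted carbon path and -0.21 e on C5. And on sulfur itself? The charge on S9 at the transition state of the sulfur at more substituted carbon path, 0.62 e, is more negative than that at the transition state of the sulfur at less substituted carbon path, 0.65 e.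

Final check on the barriers: the barrier in electronic energy above the separated molecules at B3LYP-D3(BJ)/def2-SVP in the gas phase on the sulfur at more substituted carbon path, 7.2 kcal/mol, is lower than that on the sulfur at less substituted carbon path, 9.0 kcal/mol.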